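`C[C:4]1=[C:6](F)[CH2:5]O[CH2:7]1>>C[c:4]1[c:6](F)[cH:5]o[cH:7]1.[H][H]`

`C[C:4]1=[C:6](Oc2ccccc2)[CH2:5]O[CH2:7]1>>C[c:4]1[c:6](Oc2ccccc2)[cH:5]o[cH:7]1.[H][H]`

Each of the two reactions drawn here, read from left to right, is a loss of dihydrogen from a five-membered ring (a 1,4-elimination across the ring).

The single change between the two structures stands on C6: the fluoro member carries a fluorine atom there, and the phenoxy member carries a phenoxy group, an oxygen atom bonded to C6 and to a phenyl ring. Everything else in the drawing is shared. Each reactant is a dihydrofuran, a five-membered ring of C7, C4, C6, C5 and one oxygen atom. C7 and C5 are the two methylene carbons, each bonded to the ring oxygen; C4 and C6 are joined by the ring's double bond, and C4 bears a methyl group. In both members the H5-C5 bond breaks, the C7-H7 bond breaks, and the new H5-H7 bond forms. Within the ring, C6-C4 drops to a single bond, while C5-C6 and C4-C7 each rise to a double bond. The varied group sits on C6, directly next to C5, the carbon that parts with H5; the group's own bond to C6 neither forms nor breaks. The products are dihydrogen and a furan, each furan with the varied group on C6 and the methyl group on C4.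

For either member a barrier is the height above the reactant at its lowest located minimum; every barrier below is computed at B3LYP-D3(BJ)/def2-SVP in the gas phase; each structure is optimised at B3LYP-D3(BJ)/def2-SVP, and the harmonic frequencies are computed on it at the same level; two barriers that lie 1.0 kcal/mol or less apart count as too close to call; a free energy here means 298.15 K and an ideal gas at 1 atm for every molecule.

For the fluoro member the barrier in electronic energy is 53.9 kcal/mol, for the phenoxy member it is 51.6 kcal/mol: the phenoxy member has the lower barrier, by 2.3 kcal/mol.

The barriers in free energy are 49.5 kcal/mol for the fluoro member and 48.1 kcal/mol for the phenoxy member: the two lie 1.4 kcal/mol apart, and the phenoxy member has the lower barrier.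

Going from electronic energy to free energy, the barrier of the fluoro member moves by -4.4 kcal/mol, that of the phenoxy member by -3.5 kcal/mol; the gap, the phenoxy member's barrier less the fluoro member's, goes from -2.3 kcal/mol to -1.4 kcal/mol: a move of 0.9 kcal/mol.

For the 245 pairs counted in this class, which 213 reactions make up, the median size of a barrier's move is 4.0 kcal/mol, that of a gap's move 0.3 kcal/mol; 0.6 kcal/mol or less is the move of eight gaps in ten; the order that is called in electronic energy, in 72 pairs, stands in free energy in 52, is turned round in none and is too close to call in 20; this pair is among those counted.

Should a further pair of this class come up, take the gap in electronic energy as the estimate of the gap in free energy, usually to within 0.6 kcal/mol; the barriers themselves move at least twice as far: 4.0 kcal/mol in the median against 0.3 kcal/mol; none of these numbers says how accurate the harmonic treatment is.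

With 0.9 kcal/mol, the move of this pair's gap lies beyond the allowance of 0.6 kcal/mol; the pair's order holds: the phenoxy member has the lower barrier in electronic energy and in free energy.

How often such an estimate holds was counted on some computed cases of the class; for further cases it may hold less often.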